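`C=[C:9]1[O:1][C:2](=O)[C@@:3]1(C)C(F)(F)F>>C=[C:9]=[O:1].C[C:3](C(F)(F)F)=[C:2]=O`

`C=[C:9]1[O:1][C:2](=O)[C@:3]1(C)c1ccccn1>>C=[C:9]=[O:1].C[C:3](c1ccccn1)=[C:2]=O`

The pair shown is made of two reactions of a single class: from left to right as drawn, a [2+2] cycloreversion of a 4-alkylidene beta-lactone to two ketenes each time.

The trifluoromethyl member and the 2-pyridyl member both start from a four-membered ring made of O1, C2, C3 and C9. In this ring C2 carries a carbonyl oxygen, C9 carries an exocyclic methylene, and C3 carries a methyl group and one other group. On the right-hand side of each reaction the ring is gone and two separate molecules stand: the same ketene in both, which holds C9 and O1, and a second ketene, which holds C2 and C3. The bonds C3-C9 and C2-O1 break. C3-C2 rises to a double bond. O1-C9 rises to a double bond. The one group that is changed sits on C3: a trifluoromethyl group in the trifluoromethyl member, and in the 2-pyridyl member a pyridine ring attached through the carbon next to its nitrogen. This group is bonded directly to C3, an atom whose bonds change, on both sides of the reaction. On the right-hand side it stands in the second ketene, on the carbon double-bonded to C2. The ketene holding C9 and O1 contains no part of it.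

Neither the level nor the medium changes: each number is a reaction energy at B3LYP-D3(BJ)/def2-SVP in the gas phase; two reaction energies within 1.0 kcal/mol of each other are too close to call; otherwise the more negative one is named as the lower; right-hand side less left-hand side, taken between the separate, relaxed molecules of the two sides: that is either member's reaction energy; the four numbers rest on the structures optimised at B3LYP-D3(BJ)/def2-SVP, on which the harmonic frequencies are computed at the same level; in the free energies the temperature is 298.15 K and each molecule is an ideal gas at 1 atm; one molecule ends as two in both reactions: translation and rotation are gained at the cost of vibration, a gain of entropy that the free energy counts and the electronic energy does not.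

In electronic energy the reaction energy of the trifluoromethyl member is 28.1 kcal/mol and that of the 2-pyridyl member 24.7 kcal/mol: the 2-pyridyl member is lower in reaction energy by 3.4 kcal/mol.

In free energy, 10.4 kcal/mol is computed as the reaction energy of the trifluoromethyl member, 7.8 kcal/mol as that of the 2-pyridyl member; the two differ by 2.6 kcal/mol, with the 2-pyridyl member the lower.

The difference, the 2-pyridyl member's reaction energy less the trifluoromethyl member's, is what a formal exchange would cost or give: the 2-pyridyl member's reaction forwards together with the trifluoromethyl member's backwards.

On going from electronic energy to free energy the reaction energy of the trifluoromethyl member shifts by -17.7 kcal/mol, the one of the 2-pyridyl member by -16.9 kcal/mol; the difference between the two changes by 0.8 kcal/mol, from -3.4 kcal/mol to -2.6 kcal/mol.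

From 40 reactions of this class 39 pairs were formed and counted: a pair's difference changes by a median of 0.3 kcal/mol, against 17.1 kcal/mol for a reaction energy alone, both as sizes; in eight pairs out of ten the change is 0.8 kcal/mol or less; 33 pairs can be ranked in electronic energy, and in free energy the ranking is unchanged in 31, reversed in none and lost, as too close, in 2; this pair was itself counted.

If the pair is a new one of this class, estimate the difference in free energy by the one in electronic energy; eight times out of ten the two lie within 0.8 kcal/mol; the lower member stays the lower in 31 of 33 pairs that can be ranked; single reaction energies are shifted at least twice as much, 17.1 kcal/mol against 0.3 kcal/mol in the median; agreement between the two settings is counted; the accuracy of the harmonic treatment is a separate matter.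

Held against that rule, this pair's difference changes by 0.8 kcal/mol, within the rule's 0.8 kcal/mol; in electronic energy as in free energy, the lower reaction energy belongs to the 2-pyridyl member.

How often such an estimate holds was counted on some computed cases of the class; for further cases it may hold less often.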